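What is the barrier of the step `[CH:5]#[N+:9][NH-:1].CCO[CH:2]=[C:4](C)C>>CCO[C@@H:2]1[NH:1][N:9]=[CH:5][C:4]1(C)C`, and what does that number mean?

On the alkene, C2 carries the ethoxy group and one hydrogen, C4 carries two methyl groups, and a double bond joins these two carbons. On the other partner, C5 bears one hydrogen and is triply bonded to the positively charged N9, and N9 is joined to N1, which bears one hydrogen and the negative charge. The new bonds are C5-C4 and N1-C2. C4-C2 drops to a single bond, C5-N9 drops to a double bond, and the product is a five-membered ring.

As drawn, from left to right, this step is a 1,3-dipolar cycloaddition of a nitrile imine to an alkene.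

The forecaster thought the dipole should be very reactive, with no stabilising group at either end. The forecaster reasoned that the ethoxy group would push density onto C4, that C4 should pair with the electrophilic carbon C5, and that C2 would take the nucleophilic N1. The two methyl groups on C4 were expected to work against the approach of C5. The forecaster judged that the barrier would come from a balance of these effects. For the reaction energy, the forecaster reasoned that two new sigma bonds would replace a carbon-carbon pi bond and part of the pi system of the dipole. It expected the unstable dipole to release energy on closing to the ring.

The setting, unless another is named: electronic energy, ωB97M-V/def2-TZVP//B3LYP-D3(BJ)/def2-SVP, the gas phase, with a barrier measured from the separated molecules. The calculation gives a 9.3 kcal/mol barrier at ωB97M-V/def2-TZVP//B3LYP-D3(BJ)/def2-SVP in the gas phase, in electronic energy, above the separated molecules. The blind forecast of 11.0 kcal/mol for the barrier in electronic energy above the separated molecules at ωB97M-V/def2-TZVP//B3LYP-D3(BJ)/def2-SVP in the gas phase came out 1.7 kcal/mol too high, which counts as a hit.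

The next kind of energy brings a 10.9 kcal/mol barrier at ωB97M-V/def2-TZVP//B3LYP-D3(BJ)/def2-SVP in the gas phase, in electronic energy with zero-point energy, above the separated molecules.

The enthalpy of activation is the heat content of the saddle point minus that of the separated molecules, with zero-point and thermal energy included. Enthalpy stands at a 10.2 kcal/mol barrier at ωB97M-V/def2-TZVP//B3LYP-D3(BJ)/def2-SVP in the gas phase, in enthalpy, above the separated molecules.

Free energy comes next, with a 23.2 kcal/mol barrier at ωB97M-V/def2-TZVP//B3LYP-D3(BJ)/def2-SVP in the gas phase, in free energy (low modes after Grimme, 1 atm), above the separated molecules. The standard state is the last choice, and it gives a 21.3 kcal/mol barrier at ωB97M-V/def2-TZVP//B3LYP-D3(BJ)/def2-SVP in the gas phase, in free energy (low modes after Grimme, 1 M), above the separated molecules.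

Now the level of theory. Level after level on the same structures (the saddle point and the minima on both sides, from B3LYP-D3(BJ)/def2-SVP), the barrier in electronic energy above the separated molecules in the gas phase reads 4.9 kcal/mol at B3LYP-D3(BJ)/def2-SVP, 7.3 kcal/mol at B3LYP-D3(BJ)/def2-TZVP, 7.8 kcal/mol at ωB97X-D/6-311+G(d,p) and 9.3 kcal/mol at ωB97M-V/def2-TZVP.

Continuum solvent models come last. At B3LYP-D3(BJ)/def2-SVP, in electronic energy, the SMD (solvation model based on density) continuum model of acetonitrile in place of the gas phase raises the barrier, counted from the separated molecules, by 1.6 kcal/mol. At B3LYP-D3(BJ)/def2-SVP, in electronic energy, the SMD (solvation model based on density) continuum model of toluene in place of the gas phase moves the barrier, counted from the separated molecules, by 0.7 kcal/mol: the two values count as about the same.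

What remains is where the step leads. The step ends at a -63.4 kcal/mol reaction energy at ωB97M-V/def2-TZVP//B3LYP-D3(BJ)/def2-SVP in the gas phase, in electronic energy, between the minima at the two ends of the path. The blind forecast of -52.0 kcal/mol for the reaction energy in electronic energy between the separate, relaxed molecules of the two sides at ωB97M-V/def2-TZVP//B3LYP-D3(BJ)/def2-SVP in the gas phase came out 16.5 kcal/mol too high.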